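Which groups sit on the reacting atoms? In `CC(=O)/[CH:8]=[N+:4](/C)[O-:1]` the carbon C8 carries an acetyl group, N4 carries a methyl group and a formal positive charge, and O1 carries the formal negative charge. In `O=C[CH:3]=[CH2:9]` the carbon C3 carries the formyl group, and C9 is an unsubstituted methylene end.

What must happen to reach `CC(=O)[C@@H:8]1[N:4](C)[O:1][C@@H:3](C=O)[CH2:9]1`? C8-C9 forms and O1-C3 forms. The ring of the product holds five atoms, with the formyl group next to the ring oxygen. At the transition state the reacting atoms form a ring of five atoms, and the approach is endo.

How high should the climb be? The forecaster reasoned that the acetyl group makes the one partner electron-poor and that the formyl group does the same to the other. It reasoned that two such partners would be poorly paired in their orbitals, so the barrier should exceed that of a better paired couple.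

How much energy should be released? The forecaster argued that trading two pi bonds for two sigma bonds should pay well. It expected the loss of conjugation on both partners to take some of that back.

For the energies that come now, the level is ωB97M-V/def2-TZVP//B3LYP-D3(BJ)/def2-SVP in the gas phase and the energies are given in electronic energy, unless something else is named; a barrier is counted from the separated molecules. For this saddle point the calculation finds a barrier of 9.2 kcal/mol in electronic energy above the separated molecules at ωB97M-V/def2-TZVP//B3LYP-D3(BJ)/def2-SVP in the gas phase. On the height of the climb, the blind forecast of 15.0 kcal/mol for the barrier in electronic energy above the separated molecules at ωB97M-V/def2-TZVP//B3LYP-D3(BJ)/def2-SVP in the gas phase came out 5.8 kcal/mol too high. Across the whole step there is a reaction energy of -31.4 kcal/mol in electronic energy between the separate, relaxed molecules of the two sides at ωB97M-V/def2-TZVP//B3LYP-D3(BJ)/def2-SVP in the gas phase. The blind forecast of -24.0 kcal/mol for the reaction energy in electronic energy between the separate, relaxed molecules of the two sides at ωB97M-V/def2-TZVP//B3LYP-D3(BJ)/def2-SVP in the gas phase came out 7.4 kcal/mol too high.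

What does the kind of energy do to the number? Zero-point energy is the vibrational energy that a molecule keeps even in its lowest state. Going from electronic energy to electronic energy with zero-point energy at B3LYP-D3(BJ)/def2-SVP in the gas phase raises the barrier, counted from the separated molecules, by 1.5 kcal/mol. As for the enthalpy, going from electronic energy to enthalpy at B3LYP-D3(BJ)/def2-SVP in the gas phase moves the barrier, counted from the separated molecules, by 0.9 kcal/mol, which counts as about the same. With the harmonic free energy, going from electronic energy to free energy (harmonic, 1 atm) at B3LYP-D3(BJ)/def2-SVP in the gas phase raises the barrier, counted from the separated molecules, by 13.9 kcal/mol. Once the low modes and the standard state are treated as well, the same saddle point has a barrier of 21.8 kcal/mol in free energy (low modes after Grimme, 1 M) above the separated molecules at ωB97M-V/def2-TZVP//B3LYP-D3(BJ)/def2-SVP in the gas phase.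

What do other levels give? Side by side, on the geometries optimised at B3LYP-D3(BJ)/def2-SVP, the saddle point's and those of the minima on both sides, the barrier in electronic energy above the separated molecules in the gas phase comes to 3.3 kcal/mol at B3LYP-D3(BJ)/def2-SVP, 3.5 kcal/mol at B3LYP-D3(BJ)/6-31G(d), 7.6 kcal/mol at M06-2X/6-311+G(d,p), 6.6 kcal/mol at PBE0-D3(BJ)/def2-TZVP and 9.2 kcal/mol at ωB97M-V/def2-TZVP.

What does a surrounding medium do? In the continuum of toluene, going from the gas phase to the SMD (solvation model based on density) continuum model of toluene at B3LYP-D3(BJ)/def2-SVP, in electronic energy, raises the barrier, counted from the separated molecules, by 2.1 kcal/mol. For acetonitrile, going from the gas phase to the SMD (solvation model based on density) continuum model of acetonitrile at B3LYP-D3(BJ)/def2-SVP, in electronic energy, raises the barrier, counted from the separated molecules, by 2.9 kcal/mol.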